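`C[N+:4](=[CH2:3])[N-:6]C(=O)C(F)(F)F.Cl[C:7]#[CH:2]>>C[N:4]1[CH2:3][C:7](Cl)=[CH:2][N:6]1C(=O)C(F)(F)F`

`COC(=O)[N-:6][N+:4](C)=[CH2:3].Cl[C:7]#[CH:2]>>COC(=O)[N:6]1[N:4](C)[CH2:3][C:7](Cl)=[CH:2]1`

Each of the two reactions drawn here, read from left to right, is a 1,3-dipolar cycloaddition of an azomethine imine to an alkyne.

The alkyne is the same in the trifluoromethyl member and the methoxy member: chlorine on C7, hydrogen on C2, a triple bond between them. The other partner has the same azomethine imine core in both. N4 carries a methyl group, a double bond to the methylene carbon C3 and a single bond to N6. As drawn, N4 holds the positive charge and N6 the negative one. Two bonds form: C3-C7 and N6-C2. C3-N4 drops to a single bond, and C7-C2 drops to a double bond. No bond breaks in the drawing. N6 also carries a carbonyl group in both members, and the carbonyl carbon bears the one group that is changed: trifluoromethyl in the trifluoromethyl member, methoxy in the methoxy member. That group is attached to none of the reacting atoms. It sits further off, with the carbonyl carbon between it and N6, an atom that gains a bond. Each product is a five-membered ring with two nitrogens side by side. Going round, the ring reads N4, C3, C7, C2, N6. Chlorine stays on C7, which is double-bonded to C2, the methyl group stays on N4, and the carbonyl group stays on N6. The formal charges are gone.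

The geometries come from B3LYP-D3(BJ)/def2-SVP for both kinds of energy, the harmonic frequencies from the same level; both members' barriers are counted from the separated molecules; every barrier below is computed at B3LYP-D3(BJ)/def2-SVP in the gas phase; gaps of 1.0 kcal/mol or less are left uncalled; for the free energies every molecule counts as an ideal gas at 1 atm and 298.15 K; at the saddle point the two molecules move as one: of two molecules' translation and rotation only one molecule's is left, and the free energy counts that loss where the electronic energy does not.

The barriers in electronic energy are 7.5 kcal/mol for the trifluoromethyl member and 5.2 kcal/mol for the methoxy member; the methoxy member's is the lower by 2.3 kcal/mol.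

The trifluoromethyl member comes to a barrier of 19.8 kcal/mol in free energy, the methoxy member to one of 16.9 kcal/mol, a gap of 2.9 kcal/mol with the methoxy member as the lower.

The trifluoromethyl member's barrier moves by +12.3 kcal/mol from electronic energy to free energy, the methoxy member's by +11.7 kcal/mol: the gap (the methoxy member's barrier less the trifluoromethyl member's) goes from -2.3 kcal/mol to -2.9 kcal/mol and so moves by 0.6 kcal/mol.

Taking the counted pairs of the class together, 99 pairs of 121 reactions, the sizes of the moves have these medians: 13.4 kcal/mol for a barrier, 0.6 kcal/mol for a gap; for eight of ten gaps the move is 1.1 kcal/mol or less; the order that is called in electronic energy, in 71 pairs, stands in free energy in 62, is turned round in none and is too close to call in 9; this pair is among those counted.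

Where a further pair of the class comes in, the gap in electronic energy stands for the gap in free energy, give or take 1.1 kcal/mol in eight cases of ten; the barriers themselves move at least twice as far: 13.4 kcal/mol in the median against 0.6 kcal/mol; how true the harmonic treatment is lies outside these numbers.

For this pair the gap's move is 0.6 kcal/mol: within the 1.1 kcal/mol that covers eight cases of ten; the order of the two holds, with the methoxy member the lower in electronic energy as in free energy.

How often such an estimate holds was counted on some computed cases of the class; for further cases it may hold less often.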